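`CO[C:8](=O)[CH-:3][N+:5](C)(C)[CH2:7]/[CH:9]=[CH:6]/C=O`

On seeing the structures the forecaster thought of the carbanion C3, stabilised by the ester group and set next to the positive nitrogen N5. The step as drawn is `CO[C:8](=O)[CH-:3][N+:5](C)(C)[CH2:7]/[CH:9]=[CH:6]/C=O>>CO[C:8](=O)[C@@H:3]([N:5](C)C)[C@@H:6](C=O)[CH:9]=[CH2:7]`. The step drawn here, read from left to right, is a [2,3]-sigmatropic rearrangement of an allylic sulfonium or ammonium ylide.

On the left, C3 bears a formal negative charge and is bonded to the ester carbon C8 and to N5. N5 bears a formal positive charge, two methyl groups and C7. From C7 the chain runs through C9 to C6, with the double bond drawn between C9 and C6 and an aldehyde group on C6. On the right, N5 is a neutral dimethylamino nitrogen on C3. C6 keeps the aldehyde group and is now bonded to C3, and C9 and C7 make up a terminal vinyl group. Both formal charges are gone from the right-hand side, and the ester group stands unchanged on C3. Reading the two sides against each other, C6-C3 forms and C7-N5 breaks. C9-C7 rises to a double bond and C6-C9 drops to a single bond.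

The forecaster pictured C3 reaching across to the far alkene end C6 while C7-N5 loosened. Because C6 bears the aldehyde group, the forecaster mistook it for the electron-poor end of the alkene, which in this enal is the β carbon C9, and on that premise expected the nucleophilic C3 to begin bonding to C6 early and easily. The forecaster reasoned that the ester group would keep the ylide tame but reactive. The forecaster reasoned that the positive nitrogen would be a good leaving group once the new bond started to form. The forecaster argued that neutralizing the charges would make the step strongly downhill. A step of that kind should resemble the reactant at its transition state, so the forecaster concluded that this one would be early. The forecaster expected C6-C3 to be still long at that point, and it expected C7-N5 to be only moderately stretched beyond its normal length. Following its premise about C6, the forecaster thought that an activated acceptor would make this ylide rearrangement facile, and it expected the barrier in electronic energy to reflect that.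

The calculation begins with the geometry of the saddle point. The transition state has the s-trans shape: the non-reacting carbonyl group on C6 has its oxygen on the side of its bond to C6 away from the double bond C6-C9. Where does the forming bond stand there? The optimised path has C6-C3 at 1.53 Å at the product end of the path, against C6-C3 at 2.97 Å at the transition state. The forecast of 2.30 Å for C6-C3 was 0.67 Å too short. The breaking bond goes from C7-N5 at 1.57 Å at the reactant end of the path to C7-N5 at 1.88 Å at the transition state. The forecast of 2.02 Å for C7-N5 was 0.14 Å too long, which counts as a hit.

How far has each bond come at this point? For that question, the bond orders are of Wiberg's kind, in the IAO basis and the charges are IAO charges, at B3LYP-D3(BJ)/def2-SVP. C6-C3 has made 8% of its change in bond order at the transition state, and C7-N5 has made 35% of its change in bond order. On average the two forming and breaking bonds stand at 21% of their change in bond order, which goes with a synchronicity of 0.35 at the transition state. The blind forecast that the transition state would be early holds: the transition state is early. Comparing the two bonds directly, C7-N5 is further along than C6-C3 at the transition state. The drawn changes carry C6-C3 with a bond order of 0.10 at the transition state and C7-N5 with a bond order of 0.55. Beyond these, the calculation has C9-C7 with a bond order of 1.22, C6-C9 with a bond order of 1.64 and C8-C3 with a bond order of 1.22. The motion across the saddle point comes with a single imaginary frequency of 305i cm-1. C7-N5 makes up 99% of the stretching of the two forming and breaking bonds in the imaginary mode, and C6-C3 makes up 1% of the stretching of the two forming and breaking bonds in the imaginary mode.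

What remains is the energy: how high is the climb to this saddle point, and what does the whole step release? Unless something else is named, an energy here is an electronic energy at PBE0-D3(BJ)/def2-TZVP on geometries from B3LYP-D3(BJ)/def2-SVP in the gas phase, and a barrier is counted from the minimum at the reactant end of the path. For the whole step the calculation assigns a reaction energy of -33.8 kcal/mol in electronic energy between the minima at the two ends of the path at PBE0-D3(BJ)/def2-TZVP//B3LYP-D3(BJ)/def2-SVP in the gas phase. The climb can also be examined with a continuum medium around the molecule. Going from the gas phase to the SMD (solvation model based on density) continuum model of toluene at B3LYP-D3(BJ)/def2-SVP, in electronic energy, raises the barrier, counted from the minimum at the reactant end of the path, by 1.2 kcal/mol. Going from the gas phase to the SMD (solvation model based on density) continuum model of acetonitrile at B3LYP-D3(BJ)/def2-SVP, in electronic energy, raises the barrier, counted from the minimum at the reactant end of the path, by 2.6 kcal/mol. Across functionals and basis sets, the barrier in electronic energy above the minimum at the reactant end of the path in the gas phase, always with the saddle point and the minima on both sides as optimised at B3LYP-D3(BJ)/def2-SVP, comes to 2.7 kcal/mol at B3LYP-D3(BJ)/def2-SVP, 2.5 kcal/mol at B3LYP-D3(BJ)/6-31G(d), 7.5 kcal/mol at M06-2X/6-31G(d), 7.9 kcal/mol at M06-2X/def2-TZVP and 4.8 kcal/mol at PBE0-D3(BJ)/def2-TZVP. The blind forecast of 12.0 kcal/mol for the barrier in electronic energy above the minimum at the reactant end of the path at PBE0-D3(BJ)/def2-TZVP//B3LYP-D3(BJ)/def2-SVP in the gas phase was 7.2 kcal/mol too high.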